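The forecaster thought first that these two structures should be slow to combine. They are `F/[CH:1]=[CH:7]/[CH:3]=[CH2:6].c1cc(C[CH:9]=[O:4])co1>>F[C@H:1]1[CH:7]=[CH:3][CH2:6][C@@H:9](Cc2ccoc2)[O:4]1`.

The step drawn here, read from left to right, is a hetero-Diels-Alder reaction of a diene with a heterodienophile.

Which atoms meet? Partner A is `[CH2:6]=[CH:3]/[CH:7]=[CH:1]/F`, which bears C1, C3, C6 and C7, and partner B is `[O:4]=[CH:9]Cc1ccoc1`, which bears O4 and C9. In the drawing, one new bond joins C6 to C9 and another joins C1 to O4, so a ring of six atoms closes. Fluorine stands on C1. C9-O4 drops to a single bond, as do C6-C3 and C7-C1, while C3-C7 rises to a double bond.

How hard should the step be? The forecaster reasoned that an unactivated aldehyde was a weak dienophile and that a single fluorine gave the diene little extra nucleophilicity. It expected a large orbital gap and a barrier to match. The forecaster assumed that the free energy should also carry the full entropic penalty of joining two molecules.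

How should the two new bonds compare? The forecaster pictured the fluorine on C1 as a pi donor pushing electron density toward the remote terminus C6. The carbonyl carbon C9 should be the electrophilic end of the aldehyde, and the strongest match should lie between C6 and C9. The oxygen lone pair and the fluorine should repel each other. The forecaster judged that the carbon-oxygen bond was intrinsically the later one. It therefore guessed a compact C6-C9 distance and a clearly greater C1-O4 distance.

Where on the path should the saddle point lie? Averaged over the two bonds, the forecaster expected a central transition state.

Now the climb. The level is ωB97M-V/def2-TZVP//B3LYP-D3(BJ)/def2-SVP in the gas phase, the energies are given in free energy (harmonic, 1 M) and a barrier is counted from the separated molecules, unless something else is named. Keeping the structures of the saddle point and of the minima on both sides as B3LYP-D3(BJ)/def2-SVP gave them, the barrier in free energy (harmonic, 1 M) above the separated molecules in the gas phase is 29.8 kcal/mol at B3LYP-D3(BJ)/def2-SVP, 31.5 kcal/mol at M06-2X/6-31G(d), 35.4 kcal/mol at M06-2X/def2-TZVP, 31.0 kcal/mol at PBE0-D3(BJ)/def2-TZVP and 35.3 kcal/mol at ωB97M-V/def2-TZVP. The blind forecast of 32.0 kcal/mol for the barrier in free energy (harmonic, 1 M) above the separated molecules at ωB97M-V/def2-TZVP//B3LYP-D3(BJ)/def2-SVP in the gas phase lies 3.3 kcal/mol under the calculated value.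

Where does the step end? The two sides of the drawing are separated by a reaction energy of -17.1 kcal/mol in free energy (harmonic, 1 M) between the separate, relaxed molecules of the two sides at ωB97M-V/def2-TZVP//B3LYP-D3(BJ)/def2-SVP in the gas phase. Between them, the path has a single stage.

How long are the new bonds at the saddle point? The optimised structure has a C6-C9 distance of 2.02 Å at the transition state. The forecast of 2.05 Å for C6-C9 is 0.03 Å longer than the calculated value and counts as a hit. The second new bond comes next, with a C1-O4 distance of 2.07 Å. The forecast of 2.40 Å for C1-O4 is 0.33 Å longer than the calculated value. The closed ring then has a C6-C9 distance of 1.53 Å at the product end of the path and a C1-O4 distance of 1.37 Å.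

How much charge has moved between the molecules? Charges are IAO charges and bond orders are Wiberg bond orders in the IAO basis, at B3LYP-D3(BJ)/def2-SVP. In the calculation, partner A has given up 0.22 e of charge at the transition state, and partner B has taken up 0.22 e of charge at the transition state.

What has become of the old bonds? The chain of partner A carries a bond order of 1.42 for C3-C7 at the transition state, a bond order of 1.40 for C6-C3 and a bond order of 1.43 for C7-C1. The carbonyl group of partner B shows a bond order of 1.43 for C9-O4.

How far have the new bonds come? The saddle point carries a bond order of 0.49 for C6-C9 and a bond order of 0.30 for C1-O4. At the transition state, C6-C9 is further along than C1-O4. Put as progress, C6-C9 stands at 49% of its change in bond order at the transition state, and C1-O4 stands at 29% of its change in bond order. The two forming bonds have made 39% of their change in bond order on average, and the structure has a synchronicity of 0.74 at the transition state. The blind forecast that the transition state would be central does not hold: the saddle point is early.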